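We start at the reactant end of the path and write the whole step on the board: `C/[N+:7]([O-:2])=[CH:4]/c1ccc(Cl)cc1.C[C:5]#[C:3]C=O>>C[N:7]1[O:2][C:3](C=O)=[C:5](C)[C@@H:4]1c1ccc(Cl)cc1`.

The step drawn here, read from left to right, is a 1,3-dipolar cycloaddition of a nitrone to an alkyne.

Let us read the left side atom by atom. In the nitrone, N7 carries a methyl group, the formal positive charge, a bond to O2 and a double bond to C4. O2 holds the formal negative charge. C4 carries one hydrogen and a benzene ring with a chlorine para to C4. In the alkyne, C5 and C3 share the triple bond; C5 bears a methyl group and C3 an aldehyde group.

Now the right side. The product is a five-membered ring running N7, O2, C3, C5, C4 and back to N7. Two bonds form: C4-C5 joins the nitrone carbon to the alkyne carbon with the methyl group, and O2-C3 joins the nitrone oxygen to the alkyne carbon with the aldehyde group. C4-N7 drops to a single bond. C5-C3 is triple on the left and double on the right. The pair of formal charges on N7 and O2 is gone from the right side.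

That much we read from the drawing; heights and distances come from the calculation. Two conventions go in the corner of the board. Unless something else is named, an energy here is an electronic energy at B3LYP-D3(BJ)/def2-SVP in the gas phase and a barrier is counted from the complex of the two partners. Bond orders are Wiberg bond orders in the IAO basis.

We now walk along the path, watching two pairs of atoms: C4 with C5, and O2 with C3. In the calculation, 25% of the way along the stretch of the path in which the bonds change, the electronic energy at B3LYP-D3(BJ)/def2-SVP in the gas phase lies 18.3 kcal/mol above the complex of the two partners; C4-C5 measures 2.30 Å (bond order 0.20), O2-C3 measures 2.31 Å (0.15).

Where does the transition state lie? The transition state lies at 42% of the stretch of the path in which the bonds change. How far have the forming bonds come there, counted in bond order? At the transition state the two forming bonds stand, on average, at 36% of their change in bond order; under 40% counts as early and over 60% as late, so it is early; the per cent of the stretch measures something else, the place on the way. Which of the two has come further? At the transition state, O2-C3 is less advanced than C4-C5. And how high does the path stand there? The computed climb comes out as a 21.6 kcal/mol barrier at B3LYP-D3(BJ)/def2-SVP in the gas phase, in electronic energy, above the complex of the two partners. Beside it we write a 23.4 kcal/mol barrier at ωB97M-V/def2-TZVP//B3LYP-D3(BJ)/def2-SVP in the gas phase, in electronic energy, above the complex of the two partners.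

Do C4-C5 and O2-C3 change together or one after the other? Along the path O2-C3 lags behind C4-C5. At what point of the stretch does each of them reach the middle of its change? C4-C5 is half changed at 46% of the stretch of the path in which the bonds change, and O2-C3 is half changed at 62% of that stretch. Along the path the bonds change in one stage.

On the far side of the saddle point, our eyes stay on C4, C5, O2 and C3. On the computed path, 96% of the way along the stretch of the path in which the bonds change, the electronic energy at B3LYP-D3(BJ)/def2-SVP in the gas phase lies 12.0 kcal/mol below the complex of the two partners; C4-C5 measures 1.56 Å (bond order 0.93), O2-C3 measures 1.48 Å (0.93).

From the point at 96% of that stretch the energy has 20.9 kcal/mol yet to fall to the minimum at the product end of the path. For the step as a whole, the calculation gives a -32.9 kcal/mol reaction energy at B3LYP-D3(BJ)/def2-SVP in the gas phase, in electronic energy, between the minima at the two ends of the path.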